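In `[CH:2]#[N+:1][NH-:7].C/[CH:4]=[CH:6]/CO>>C[C@H:4]1[CH:2]=[N:1][NH:7][C@@H:6]1CO` the two bonds to be made are C2-C4 and N7-C6. The step drawn here, read from left to right, is a 1,3-dipolar cycloaddition of a nitrile imine to an alkene. Now take the molecules one at a time. What stands on the left? The nitrile imine `[CH:2]#[N+:1][NH-:7]` is a chain of three heavy atoms: C2, N1 and N7. C2 carries one hydrogen and a triple bond to N1. N1 carries the formal positive charge, and N7 carries one hydrogen and the formal negative charge. Its partner, the alkene `C/[CH:4]=[CH:6]/CO`, is drawn as the trans isomer. Look at the two alkene carbons: C4 carries a methyl group and one hydrogen, and C6 carries a hydroxymethyl group and one hydrogen. What has to give way for the new bonds? Count the bonds at each atom and you see that nothing is broken outright. C2-N1 drops to a double bond, and C4-C6 drops to a single bond. N1-N7 is drawn as a single bond on both sides of the arrow. Which ends meet, then? C2, the carbon end of the nitrile imine, bonds to C4, the carbon with the methyl group. N7, the nitrogen end, bonds to C6, the carbon with the hydroxymethyl group. In the product `C[C@H:4]1[CH:2]=[N:1][NH:7][C@@H:6]1CO` you have a neutral five-membered ring: C2 bears its hydrogen and a double bond to N1, N7 bears its hydrogen and no charge, and C4 and C6 are drawn as stereocentres, each with its substituent and one hydrogen. The geometries come from B3LYP-D3(BJ)/def2-SVP; the barriers, electronic energies in the gas phase, count from the separated molecules. 4.9 kcal/mol at B3LYP-D3(BJ)/def2-SVP, 7.7 kcal/mol at B3LYP-D3(BJ)/def2-TZVP: this step's barrier moves by +2.8 kcal/mol between the two. Among the 173 steps of its class computed alike the median move is +2.6 kcal/mol; between +2.1 kcal/mol and +3.9 kcal/mol lie eight of ten: this step lies inside that span. What to allow for on a next step of this class computed alike: 1.3 kcal/mol around the barrier at B3LYP-D3(BJ)/def2-SVP with the class's median added, as in eight of ten or more of these steps. On this step itself 4.9 kcal/mol with the median added gives 7.5 kcal/mol, 0.2 kcal/mol from the 7.7 kcal/mol at B3LYP-D3(BJ)/def2-TZVP: within that allowance; with nothing added the two barriers lie 2.8 kcal/mol apart; this step is itself among the 173 steps counted.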